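Let us put the molecule on the board and read what is drawn. The reactant is `Oc1ccc([C:9]([CH2:2][CH2:6][CH:4]=[CH2:3])=[CH2:5])cc1`, and the product is `Oc1ccc([C:9](=[CH2:2])[CH2:5][CH2:3][CH:4]=[CH2:6])cc1`. C9 carries the hydroxyphenyl ring, with the hydroxyl group on the ring carbon opposite C9. C9 also holds a terminal methylene, C5, through a double bond, and a methylene, C2, through a single bond. From C2 the chain runs to C6, then to C4, which bears one hydrogen, and ends in the terminal methylene C3. So we have two alkene units joined by a saturated two-carbon link, and the aryl group sits on an inner carbon of one alkene.

Now the bonds. C3-C5 forms between the two terminal methylene carbons. C6-C2 breaks in the saturated link. C4-C6 rises to a double bond, and so does C2-C9. C3-C4 drops to a single bond, as does C9-C5. Written without labels, product and reactant are the same compound, `C=CCCC(=C)c1ccc(O)cc1`; only the atoms have traded places. The six reacting atoms C9, C2, C6, C4, C3 and C5 form a ring of six atoms at the transition state, and the shape found for it is a boat.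

What do we want to know? How do the bond lengths stand along the way? Where on the path does the transition state lie? How high is the top?

Two conventions before we walk the path. For the energies, what follows is electronic energy at B3LYP-D3(BJ)/def2-SVP in the gas phase wherever nothing else is named, with each barrier counted from the minimum at the reactant end of the path. For the bonds, by bond order is meant the Wiberg bond order in the IAO basis.

We start on the reactant side and look at the gap between the two methylene ends and at the link in the chain: 24% into the stretch of the path in which the bonds change, the electronic energy at B3LYP-D3(BJ)/def2-SVP in the gas phase stands at 29.0 kcal/mol above the minimum at the reactant end of the path; C3-C5 is 2.41 Å long (bond order 0.14), C6-C2 is 1.88 Å long (0.78).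

Where is the top of the path? In the calculation the transition state lies at 50% of the stretch of the path in which the bonds change. At that summit the computed profile shows a barrier in electronic energy above the minimum at the reactant end of the path at B3LYP-D3(BJ)/def2-SVP in the gas phase that comes to 37.9 kcal/mol. A single-point energy on the same geometry yields a barrier in electronic energy above the minimum at the reactant end of the path at ωB97M-V/def2-TZVP//B3LYP-D3(BJ)/def2-SVP in the gas phase that comes to 44.2 kcal/mol.

Do the six bonds change in separate episodes? On this, along the path the bonds change in one stage.

What remains is the product end. There we look again at the same two carbon-carbon distances, now with the roles of the drawn bonds exchanged: 96% into the stretch of the path in which the bonds change, the electronic energy at B3LYP-D3(BJ)/def2-SVP in the gas phase stands at 17.6 kcal/mol above the minimum at the reactant end of the path; C3-C5 is 1.66 Å long (bond order 0.91), C6-C2 is 2.60 Å long (0.05).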